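Question: what does "the barrier" of this step amount to, given that one saddle point can be quoted as several different numbers?

The step as drawn is `c1cc2c(cn(C)c2cc1)Cc1c(c(n[c:4](c1N(C)C)[O-:7])C)CC.[CH3:9][Cl:3]>>Cn1c2c(cccc2)c(Cc2c(CC)c(C)n[c:4](c2N(C)C)[O:7][CH3:9])c1.[Cl-:3]`. In the substrate, O7 bears the negative charge and sits on the ring carbon C4, whose neighbours are the ring nitrogen and the ring carbon that carries the dimethylamino group. In the chloromethane, C9 bears three hydrogens and Cl3. O7-C9 forms and C9-Cl3 breaks, which puts a methoxy group on C4 and gives chloride as the second product.

What happens here is a halide displacement at carbon by an aryloxide.

Two things remain open. Which kind of energy belongs to the number, and what zero does it stand on? How far does the number move when either of these changes?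

Counting starts at the isolated molecules, with gas-phase electronic energy, if nothing else is said. Both energies and geometries were computed with a neural network potential, OrbMol v2.

In this setting the step has a 3.7 kcal/mol barrier in electronic energy above the separate molecules. The barrier is that of a single initial conformer.

The next kind of energy available here is free energy, with its low modes treated after Grimme. That treatment places the contribution of each vibration between that of a plain oscillator and that of a free rotor: the softer the vibration, the closer to the rotor. The same saddle point then carries a 15.2 kcal/mol barrier in free energy (low modes treated after Grimme, 1 atm and 298 K) above the isolated molecules. Put as a shift, the barrier from the isolated molecules climbs by 11.5 kcal/mol when free energy takes the place of electronic energy.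

What about the zero? The substrate and the chloromethane also form a pair, and this pair is a second zero. On it this step has a 14.9 kcal/mol barrier in electronic energy above the complex of both partners. The electronic barrier is 11.2 kcal/mol higher from the complex of both partners than from the separate molecules. In free energy, the same pair gives a 16.0 kcal/mol barrier in free energy above the partners' complex. The potential approximates ωB97M-V with def2-TZVPD.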